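`O=S(=O)(c1ccccc1)[N:3]=[N+:9]=[N-:8].C[C:6]([N+](=O)[O-])=[CH2:2]`

Could you walk me through what happens when this azide meets this alkene?

Begin with the groups on the reacting atoms. The azide is a chain of three nitrogens in a row. N3 carries the benzenesulfonyl group, a sulfur with two oxygens and a phenyl ring. N3 is joined to the central N9, which bears the formal plus charge, and N9 is joined to the terminal N8, which bears the formal minus charge. In the alkene, C6 carries a methyl group and a nitro group, and the other alkene carbon, C2, is a methylene end. The reaction as drawn, with these labels, is `O=S(=O)(c1ccccc1)[N:3]=[N+:9]=[N-:8].C[C:6]([N+](=O)[O-])=[CH2:2]>>C[C@:6]1([N+](=O)[O-])[N:3](S(=O)(=O)c2ccccc2)[N:9]=[N:8][CH2:2]1`.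

Now read across the arrow. The two ends of the azide chain are N3 and N8, and the two ends of the double bond are C6 and C2. Each end of the chain pairs with one alkene carbon, so a ring closes. The ring in the drawn product has five atoms: N3, N9, N8, C2 and C6. N3-C6 forms, and N8-C2 forms. C6-C2 drops to a single bond, and N3-N9 drops to a single bond. Between N8 and N9 the drawing shows a double bond on both sides of the arrow. The formal charges on N9 and N8 are gone in the product. The nitrogen with the sulfonyl group and the carbon with the nitro group are now neighbours in the ring.

The step drawn here, read from left to right, is a 1,3-dipolar cycloaddition of an azide to an alkene.

Along the path the bonds change in one stage.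

One convention for the energies: barriers are counted from the complex of the two partners; unless something else is named they are given in electronic energy, in the gas phase, at B3LYP-D3(BJ)/def2-SVP. One for the bonds: the bond orders are of Wiberg's kind, in the IAO basis and the charges are IAO charges.

Now the path itself. Watch N3-C6 and N8-C2.

At 4% of the stretch of the path in which the bonds change the electronic energy at B3LYP-D3(BJ)/def2-SVP in the gas phase is 11.3 kcal/mol above the complex of the two partners, with N3-C6 at 2.46 Å (bond order 0.06), N8-C2 at 2.55 Å (0.07).

Where does the transition state lie?

The transition state comes at 45% of the stretch of the path in which the bonds change.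

And how far have the two forming bonds come there, counted in bond order?

The two forming bonds have made 36% of their change in bond order at the transition state, on average: by that measure (under 40% early, over 60% late) it is early; where it lies on the way, in per cent of the stretch, is another measure.

How high is the transition state?

The calculation finds a 21.0 kcal/mol barrier in electronic energy above the complex of the two partners at B3LYP-D3(BJ)/def2-SVP in the gas phase. Beside it stands a 25.5 kcal/mol barrier in electronic energy above the complex of the two partners at ωB97M-V/def2-TZVP//B3LYP-D3(BJ)/def2-SVP in the gas phase.

Look once more at N3-C6 and N8-C2.

At 76% of the stretch of the path in which the bonds change the electronic energy at B3LYP-D3(BJ)/def2-SVP in the gas phase is 7.7 kcal/mol above the complex of the two partners, with N3-C6 at 1.85 Å (bond order 0.66), N8-C2 at 1.64 Å (0.86).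

Note that the point at 76% of that stretch is not the path's end: its energy stands 24.9 kcal/mol above the minimum at the product end of the path. The whole step has a reaction energy in electronic energy between the minima at the two ends of the path at B3LYP-D3(BJ)/def2-SVP in the gas phase that comes to -17.2 kcal/mol.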